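`c1coc([C:1](c2ccco2)=[CH:7][CH2:4][N:8]=[N+:5]=[N-:2])c1>>c1coc([C:1](c2ccco2)([N:2]=[N+:5]=[N-:8])[CH:7]=[CH2:4])c1`

`N#C[C:1](C#N)=[CH:7][CH2:4][N:8]=[N+:5]=[N-:2]>>N#C[C:1](C#N)([CH:7]=[CH2:4])[N:2]=[N+:5]=[N-:8]`

Taken from left to right as drawn, the one reaction is a [3,3]-sigmatropic shift of an allylic azide (Winstein rearrangement) and so is the other.

One change separates the two reactions: the two 2-furyl groups on C1 of the 2-furyl member are two cyano groups in the cyano member. A 2-furyl group is a five-membered ring of four carbons and one oxygen, attached through the ring carbon next to that oxygen. A cyano group is a carbon triple-bonded to a nitrogen, attached through that carbon. The left-hand side of each reaction is a chain of three carbons: C1 is doubly bonded to C7, C7 is singly bonded to the methylene carbon C4, and C4 bears an azide group through N8, with N5 in the middle and N2 at the free end, where the formal negative charge stands. The right-hand side of each reaction is an isomer of the left-hand side, with the azide group on C1, bound through N2, and the formal negative charge on N8. The N2-C1 bond forms and the N8-C4 bond breaks. C7-C1 drops to a single bond and C4-C7 rises to a double bond, which leaves a vinyl group on C1. The changed groups stand on C1 on both sides of each reaction, directly on an atom whose bonds change. C1 and C7 stand between them and C4.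

One definition serves both members: right-hand side less left-hand side, taken between the reactant and the product, each at its lowest located minimum; in the solvent model no structure is relaxed again: reactants and products stand as optimised in the gas phase; the level B3LYP-D3(BJ)/def2-SVP and electronic energy are common to the four reaction energies; reaction energies are ranked with their signs, the more negative being the lower, and not ranked at 1.0 kcal/mol or less apart.

The 2-furyl member has a reaction energy of 12.2 kcal/mol in the gas phase, the cyano member one of 14.6 kcal/mol; the 2-furyl member's reaction energy is the lower of the two, by 2.4 kcal/mol.

Taken in a conductor-like polarizable continuum model of toluene, the reaction energy is 12.5 kcal/mol in the 2-furyl member's case and 16.2 kcal/mol in the cyano member's: a difference of 3.7 kcal/mol, and the 2-furyl member lies lower.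

On paper, the cyano member's reaction forwards and the 2-furyl member's backwards add up to an exchange, whose energy is the cyano member's reaction energy less the 2-furyl member's.

The step from the gas phase to the conductor-like model of toluene changes the reaction energy of the 2-furyl member by +0.3 kcal/mol and that of the cyano member by +1.6 kcal/mol; with its sign, the difference is +2.4 kcal/mol before and +3.7 kcal/mol after the change, 1.3 kcal/mol apart.

The count for this class covers 71 pairs built from 50 reactions: this change of medium shifts a reaction energy by 0.4 kcal/mol and the difference within a pair by 0.4 kcal/mol, median sizes; in eight pairs out of ten the difference changes by at most 0.8 kcal/mol; 51 pairs can be ranked in the gas phase, and in the conductor-like model of toluene the ranking is unchanged in 49, reversed in none and lost, as too close, in 2; that count includes this pair.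

On a further pair from this class, the difference in the gas phase serves as the estimate in the conductor-like model of toluene, to within 0.8 kcal/mol eight times out of ten; the lower member stays the lower in 49 of 51 pairs that can be ranked; single reaction energies are shifted no more than differences in this class: 0.4 kcal/mol against 0.4 kcal/mol in the median; whether the continuum model is right in itself, these counts do not say.

In this pair the difference changes by 1.3 kcal/mol, outside the rule's 0.8 kcal/mol; in the gas phase as in the conductor-like model of toluene, the lower reaction energy belongs to the 2-furyl member.

How often such an estimate holds was counted on some computed cases of the class; for further cases it may hold less often.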